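Student: If somebody sees only the drawn structures of this step, how close can a forecast of its transition state and barrier come?

Let us begin with what the forecaster could see, and what not. It had the two reactants, `C[C:4](O)=[O:6]` and `C[C:7](=[NH:3])[CH3:9]`, the two products, `C[C:4](O)([OH:6])[CH3:9]` and `C[C:7]#[N:3]`, and the list of bonds that change. It had no number from any calculation. From the drawings anyone can read the bookkeeping. C4-C9 forms and O6-H3 forms. C9-C7 breaks and N3-H3 breaks. The reacting atoms H3, N3, C7, C9, C4 and O6 make a ring of six atoms at the transition state.

Now the reasoning. The forecaster thought that moving a methyl group between two carbons should be very costly. It reasoned that the migrating carbon would have to carry two partial carbon-carbon bonds at once, with no lone pair and no pi system to help. The forecaster judged the acid's carbonyl group to be a poor electrophile, and it expected the stabilisation by the neighbouring hydroxyl group to be given up in the product. The forecaster concluded that the barrier should be of the size it associated with alkyl transfers of this kind. The forecaster expected an energy-consuming step with a stiff carbon transfer, so it expected the transition state to lie on the product side. The forecaster reasoned that the light hydrogen would be largely handed over to the oxygen, so O6-H3 should be only slightly stretched beyond a normal hydroxyl bond. The forecaster pictured C9 between C7 and C4 with both distances stretched, and it guessed the C4-C9 distance accordingly.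

Bond orders (Wiberg, IAO basis) and IAO charges are ours, at B3LYP-D3(BJ)/def2-SVP on the geometries of the RGD1 data set. The saddle point and the energies are that set's own: electronic energies at B3LYP-D3/TZVP in the gas phase, each side as the set optimised it, each molecule on its own. The set assigned the saddle point to this reaction with a trained classifier, and it reports no path followed from it at a DFT level.

Take the geometry of the ring before the energies. For the new carbon-carbon contact the saddle point has C4-C9 at 2.27 Å at the transition state, and the forecast of 2.00 Å for C4-C9 was 0.27 Å too short. The hydrogen comes next, where the optimised structure shows O6-H3 at 1.13 Å. The forecast of 1.10 Å for O6-H3 was 0.03 Å too short, which counts as a hit. The two breaking bonds complete the ring, with C9-C7 at 2.20 Å and N3-H3 at 1.35 Å.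

How far has each bond come in terms of bond order? On the forming pair: C4-C9 has made 39% of its change in bond order, and O6-H3 has made 58% of its change in bond order. On the breaking pair: C9-C7 has made 64% of its change in bond order, and N3-H3 has made 59% of its change in bond order. On average the four forming and breaking bonds stand at 55% of their change in bond order. As to where that places the saddle point between the two sides, the blind forecast that the transition state would be late does not hold: the transition state is central.

Finally the energies. The balance between the two sides is a 6.6 kcal/mol reaction energy. For the way back there is a reverse barrier above the separate products that comes to 65.6 kcal/mol. In the forward direction the calculation gives a 72.2 kcal/mol barrier above the separate reactants; the blind forecast of 88.0 kcal/mol for the barrier was 15.8 kcal/mol too high.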